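Let us put the step on the board: `C[C:3](/[CH:9]=[CH:11]\[CH:2]=[C:5](\CC#N)[CH:8]=[CH2:6])=[CH2:1]>>C/[C:3]1=[CH:9]/[CH:11]=[CH:2]\[C:5](CC#N)=[CH:8]/[CH2:6][CH2:1]1`. The one new bond to make is C6-C1, and it joins the two methylene ends of the chain; nothing is drawn as breaking. Along the chain the drawing moves its double bonds: C3-C1, C11-C9, C5-C2 and C6-C8 each drop to a single bond, while C9-C3, C2-C11 and C8-C5 each rise to a double bond. C3 carries the methyl group and C5 carries the cyanomethyl group. The product has an eight-membered ring.

The step drawn here, read from left to right, is an 8 pi electrocyclic ring closure of an octatetraene. The barrier is counted from the lowest conformer of the tetraene; the reactant end of the computed path is a coiled form of the chain that lies above that conformer, so a height counted from that end is smaller and is not the barrier of the reaction.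

So we have one saddle point on the board. How high does it stand? Which number do we write beside it when we change the kind of energy, and which when we change the level?

We need a convention for any height at all: here the level is ωB97M-V/def2-TZVP//B3LYP-D3(BJ)/def2-SVP in the gas phase, energies are told in electronic energy and a barrier is measured from the reactant at its lowest located minimum, save where something else is named. On that footing, the calculation places the saddle point at a barrier that comes to 16.0 kcal/mol above the reactant at its lowest located minimum, in electronic energy at ωB97M-V/def2-TZVP//B3LYP-D3(BJ)/def2-SVP in the gas phase.

Now we walk through the kinds of energy, one term at a time. Zero-point energy is the energy of vibration that every structure retains in its lowest vibrational level. Adding that term, we write down a barrier that comes to 15.8 kcal/mol above the reactant at its lowest located minimum, in electronic energy with zero-point energy at ωB97M-V/def2-TZVP//B3LYP-D3(BJ)/def2-SVP in the gas phase.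

Enthalpy comes next, and here we have a barrier that comes to 15.1 kcal/mol above the reactant at its lowest located minimum, in enthalpy at ωB97M-V/def2-TZVP//B3LYP-D3(BJ)/def2-SVP in the gas phase.

Passing on to free energy, we find a barrier that comes to 16.6 kcal/mol above the reactant at its lowest located minimum, in free energy (harmonic, 1 atm) at ωB97M-V/def2-TZVP//B3LYP-D3(BJ)/def2-SVP in the gas phase.

Let us now treat the low modes differently, and the board shows a barrier that comes to 16.5 kcal/mol above the reactant at its lowest located minimum, in free energy (low modes after Grimme, 1 atm) at ωB97M-V/def2-TZVP//B3LYP-D3(BJ)/def2-SVP in the gas phase.

The standard state is the remaining switch on this list, and with it we reach a barrier that comes to 16.5 kcal/mol above the reactant at its lowest located minimum, in free energy (low modes after Grimme, 1 M) at ωB97M-V/def2-TZVP//B3LYP-D3(BJ)/def2-SVP in the gas phase.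

Now we go back to electronic energy, keep the geometries fixed, and change the level instead. Let us set the values side by side: the barrier in electronic energy above the reactant at its lowest located minimum in the gas phase, always with the saddle point and the minima on both sides as optimised at B3LYP-D3(BJ)/def2-SVP, comes to 12.8 kcal/mol at B3LYP-D3(BJ)/def2-SVP, 14.6 kcal/mol at B3LYP/6-31G(d), 12.6 kcal/mol at PBE0-D3(BJ)/def2-TZVP, 14.2 kcal/mol at ωB97X-D/def2-SVP and 16.0 kcal/mol at ωB97M-V/def2-TZVP.

That leaves the far end of the path, where the eight-membered ring lies.

The step has a reaction energy that comes to -24.2 kcal/mol between the minima at the two ends of the path, in electronic energy at B3LYP-D3(BJ)/def2-SVP in the gas phase.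

The step has a reaction energy that comes to -26.8 kcal/mol between the minima at the two ends of the path, in electronic energy at ωB97M-V/def2-TZVP//B3LYP-D3(BJ)/def2-SVP in the gas phase.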